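`COC(OC)[C@H:9]([CH2:6][CH:5]=[CH2:7])[CH:4]=[CH2:1]>>COC(OC)/[CH:9]=[CH:4]\[CH2:1][CH2:7][CH:5]=[CH2:6]`

`c1ccc(O[C@@H:9]([CH2:6][CH:5]=[CH2:7])[CH:4]=[CH2:1])cc1>>c1ccc(O/[CH:9]=[CH:4]\[CH2:1][CH2:7][CH:5]=[CH2:6])cc1`

The two reactions drawn here belong to one class: read from left to right, each is a Cope rearrangement.

The single change between the two structures is the group on C9: in the dimethoxymethyl member a carbon bearing two methoxy groups, in the phenoxy member an oxygen joined to a benzene ring. Besides that group, C9 bears a hydrogen and two carbon arms: C4, doubly bonded to C1, and the methylene carbon C6, joined to C5, which is doubly bonded to C7. Each reactant is an open chain of six carbons, C1, C4, C9, C6, C5, C7, with a double bond at each end. In both reactions C7-C1 forms and C6-C9 breaks; C5-C6 rises to a double bond, C9-C4 rises to a double bond, C7-C5 drops to a single bond and C4-C1 drops to a single bond. These six atoms form a ring with a chair shape at the transition state. The varied group stands on C9, an atom of the bond that breaks. Each product is an open-chain diene with the group on C9, C9 doubly bonded to C4, the group and C1 cis across that double bond, and a terminal double bond between C5 and C6.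

The barriers are told in electronic energy, in the gas phase; the two barriers have one kind of zero: the reactant at its lowest located minimum; gaps of 1.0 kcal/mol or less are left uncalled; one set of geometries, from B3LYP-D3(BJ)/def2-SVP, serves both levels.

At M06-2X/def2-TZVP, the dimethoxymethyl member has a barrier of 35.3 kcal/mol and the phenoxy member one of 36.0 kcal/mol; with 0.7 kcal/mol between the two, the barriers are too close to call.

The dimethoxymethyl member comes to a barrier of 37.1 kcal/mol at ωB97M-V/def2-TZVP, the phenoxy member to one of 38.4 kcal/mol; the dimethoxymethyl member's is the lower by 1.3 kcal/mol.

Set against M06-2X/def2-TZVP, ωB97M-V/def2-TZVP moves the dimethoxymethyl member's barrier by +1.8 kcal/mol and the phenoxy member's by +2.4 kcal/mol; the phenoxy member's barrier less the dimethoxymethyl member's makes a gap of +0.7 kcal/mol before the change and of +1.3 kcal/mol after, a move of 0.6 kcal/mol.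

Over 249 counted pairs, made of 192 reactions of this class, the median size of a barrier's move is 2.4 kcal/mol, that of a gap's move 0.3 kcal/mol; 0.5 kcal/mol or less holds for eight of ten gaps; among the 147 pairs with a called gap at M06-2X/def2-TZVP the order is the same at ωB97M-V/def2-TZVP for 133, the other way round for none and too close to call for 14; the count holds this pair too.

With a further pair of the class in view, the gap at ωB97M-V/def2-TZVP is estimated as the gap at M06-2X/def2-TZVP, plus or minus 0.5 kcal/mol in eight cases of ten; the barriers themselves move at least twice as far: 2.4 kcal/mol in the median against 0.3 kcal/mol; the 0.5 kcal/mol comes from the spread of the gaps' moves and holds nothing of the error of either level.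

This pair's own move of the gap, 0.6 kcal/mol, lies beyond the 0.5 kcal/mol of eight in ten; too close to call at M06-2X/def2-TZVP, the pair's order is called at ωB97M-V/def2-TZVP: the dimethoxymethyl member has the lower barrier.

How often such an estimate holds was counted on some computed cases of the class; for further cases it may hold less often.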